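`C[Se@:5]([CH2:8][C:3](c1ccoc1)=[CH2:7])=[O:9]`

Question: how high is the barrier of the step below, and what becomes of that figure when the kind of energy and the starting point of the count are varied?

Read the structures first. Selenium Se5 carries a methyl group, the oxygen O9 and the methylene carbon C8. C8 is joined to C3, and C3 carries a furan ring and a double bond to the terminal methylene carbon C7. Neither C7 nor C8 bears any further group. The step as drawn is `C[Se@:5]([CH2:8][C:3](c1ccoc1)=[CH2:7])=[O:9]>>C[Se:5][O:9][CH2:7][C:3](c1ccoc1)=[CH2:8]`. As drawn, from left to right, this step is a [2,3]-sigmatropic rearrangement of an allylic sulfoxide or selenoxide (the Mislow-Evans type). Reading the two sides, C7-O9 forms, C8-Se5 breaks, C3-C8 rises to a double bond, C7-C3 drops to a single bond and Se5-O9 drops to a single bond. The reacting atoms form a ring of five atoms at the transition state.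

From the structures alone, the furan ring should matter little, since its effect on the two ends should roughly cancel. The forecaster reasoned that the selenium-oxygen bond was long, polar and weak. It reasoned that the oxygen was strongly nucleophilic and that the carbon-selenium bond was weak and long. The forecaster expected little bond stretching on the way to the cyclic transition state, so the barrier should be low. The reaction should be clearly downhill, because a strong carbon-oxygen single bond should replace a weak carbon-selenium bond. The forecaster argued that a charge-separated selenoxide unit would give way to a neutral linkage.

Now the numbers. The level is ωB97M-V/def2-TZVP//B3LYP-D3(BJ)/def2-SVP in the gas phase and the energies are given in electronic energy, unless something else is named; a barrier is counted from the reactant at its lowest located minimum. The calculation gives the saddle point a barrier of 17.1 kcal/mol in electronic energy above the reactant at its lowest located minimum at ωB97M-V/def2-TZVP//B3LYP-D3(BJ)/def2-SVP in the gas phase. The blind forecast of 11.0 kcal/mol for the barrier in electronic energy above the reactant at its lowest located minimum at ωB97M-V/def2-TZVP//B3LYP-D3(BJ)/def2-SVP in the gas phase lies 6.1 kcal/mol under the calculated value.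

Next, the kinds of energy. With the zero-point term included, the computed path shows a barrier of 16.5 kcal/mol in electronic energy with zero-point energy above the reactant at its lowest located minimum at ωB97M-V/def2-TZVP//B3LYP-D3(BJ)/def2-SVP in the gas phase. The enthalpy of activation is the heat content of the saddle point minus that of the reactant, with vibrational and thermal terms included at constant pressure. For this step the enthalpy entry is a barrier of 16.2 kcal/mol in enthalpy above the reactant at its lowest located minimum at ωB97M-V/def2-TZVP//B3LYP-D3(BJ)/def2-SVP in the gas phase. Free energy comes next, with a barrier of 17.3 kcal/mol in free energy (harmonic, 1 atm) above the reactant at its lowest located minimum at ωB97M-V/def2-TZVP//B3LYP-D3(BJ)/def2-SVP in the gas phase. The Grimme treatment of the low modes leads to a barrier of 16.9 kcal/mol in free energy (low modes after Grimme, 1 atm) above the reactant at its lowest located minimum at ωB97M-V/def2-TZVP//B3LYP-D3(BJ)/def2-SVP in the gas phase. The other standard state then appears in two entries. The harmonic one is a barrier of 17.3 kcal/mol in free energy (harmonic, 1 M) above the reactant at its lowest located minimum at ωB97M-V/def2-TZVP//B3LYP-D3(BJ)/def2-SVP in the gas phase. The low-mode one is a barrier of 16.9 kcal/mol in free energy (low modes after Grimme, 1 M) above the reactant at its lowest located minimum at ωB97M-V/def2-TZVP//B3LYP-D3(BJ)/def2-SVP in the gas phase.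

From where is the barrier counted? Every figure so far starts at the reactant at its lowest located minimum. The count can also start at the end of the path itself, and there the calculation has a barrier of 17.1 kcal/mol in electronic energy above the minimum at the reactant end of the path at ωB97M-V/def2-TZVP//B3LYP-D3(BJ)/def2-SVP in the gas phase.

What remains is where the step leads, the product `C=C(CO[Se]C)c1ccoc1`. The path closes with a -14.7 kcal/mol reaction energy in electronic energy between the minima at the two ends of the path at ωB97M-V/def2-TZVP//B3LYP-D3(BJ)/def2-SVP in the gas phase. The geometry method gives a -18.9 kcal/mol reaction energy in electronic energy between the minima at the two ends of the path at B3LYP-D3(BJ)/def2-SVP in the gas phase. The separate molecules show a -14.6 kcal/mol reaction energy in electronic energy between the separate, relaxed molecules of the two sides at ωB97M-V/def2-TZVP//B3LYP-D3(BJ)/def2-SVP in the gas phase. The blind forecast of -16.0 kcal/mol for the reaction energy in electronic energy between the separate, relaxed molecules of the two sides at ωB97M-V/def2-TZVP//B3LYP-D3(BJ)/def2-SVP in the gas phase lies 1.4 kcal/mol under the calculated value and counts as a hit.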